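`Cl[C:8]#[N+:5][O-:2].COC(=O)[C:7]1=[CH:3]C(=O)C=CC1=O`

Look at the ring of five atoms in which the bonds change at the transition state, C8, N5, O2, C7 and C3, and keep it in view as you read the reaction: `Cl[C:8]#[N+:5][O-:2].COC(=O)[C:7]1=[CH:3]C(=O)C=CC1=O>>COC(=O)[C@:7]12C(=O)C=CC(=O)[C@H:3]1[C:8](Cl)=[N:5][O:2]2`. Where do these atoms come from? Three of them come from `[O-:2][N+:5]#[C:8]Cl`, a nitrile oxide: you have the chain C8, N5, O2, with chlorine on C8, a triple bond from C8 to N5, a formal positive charge on N5 and a formal negative charge on O2. The other two come from `COC(=O)[C:7]1=[CH:3]C(=O)C=CC1=O`, a quinone with a six-membered ring. That ring has two carbon-carbon double bonds, so which one reacts? It is C3-C7, the one that carries the ester group: C7 bears that group, and C3 bears a hydrogen. Each of these two carbons also has a ring carbonyl group as a neighbour.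

Now join the ends. Which end goes to which? The labels tell you: C8-C3 forms, and O2-C7 forms in the same step. And the old multiple bonds? C8-N5 drops to a double bond, and C3-C7 drops to a single bond. Now read the product, `COC(=O)[C@@:7]12[O:2][N:5]=[C:8](Cl)[C@@H:3]1C(=O)C=CC2=O`. Its new five-membered ring runs from C7 through O2, N5 and C8 to C3, and it shares C3-C7 with the six-membered ring. C7 now has four bonds to four different neighbours, and C3 keeps its hydrogen. In this transition state, a carbonyl group conjugated with the reacting C3-C7 double bond is turned s-cis to that bond. How high is the barrier on the way to this product?

Energies are electronic, at B3LYP-D3(BJ)/def2-SVP; the barrier is counted from the complex of the two partners; each number in a solvent rests on single points at the gas-phase geometries and is set against the gas phase; 0.5 kcal/mol or less counts as about the same. The calculation gives this step a barrier of 6.7 kcal/mol in the gas phase. As drawn, chlorine stays on C8 from one side of the reaction to the other. With the conductor-like model, acetonitrile raises the barrier by 0.5 kcal/mol; toluene raises it by 0.3 kcal/mol: both count as about the same as in the gas phase. As drawn, the ester group on C7 comes through the reaction whole. With SMD, acetonitrile raises the barrier by 0.4 kcal/mol; toluene raises it by 0.5 kcal/mol: both count as about the same as in the gas phase. The conductor-like model and SMD lie within 0.5 kcal/mol of each other in the barrier, for each solvent. By charge is meant the IAO charge. The labelled atoms are C8, the carbon that bears chlorine, with N5 and O2 of the nitrile oxide, and the ring carbons C7 and C3 of the quinone; at them C8-C3 and O2-C7 form, C8-N5 drops to a double bond and C3-C7 drops to a single bond. At the transition state the labelled atoms bear 0.21 e less charge, signs aside, than at the reactant end of the path. Take 100 steps computed alike whose labelled atoms bear over 0.10 e less charge, signs aside, at the transition state: acetonitrile in the conductor-like model lowers the barrier in 31 of them, leaves it about the same in 37 and raises it in 32; this step is among the 37 with about the same barrier; in SMD acetonitrile leaves this step's barrier about the same.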